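`C=C(C)/[CH:9]=[CH:8]/[C:6](C)=[O:4]`

Four atoms make up the ring in which the bonds change at the saddle point: O4, C6, C8 and C9. What has to be known about them is read from the drawn reactant `C=C(C)/[CH:9]=[CH:8]/[C:6](C)=[O:4]`. There C9 is doubly bonded to C8, C8 is singly bonded to C6, and C6 carries a methyl group and the double bond to O4. The isopropenyl group stands on C9 and takes no part in the list of changing bonds.

What must happen to reach `C=C(C)[CH:9]1[C:6]2(C)[O:4][CH:8]21`? C6-C9 forms, and C8-O4 forms. C9-C8 drops to a single bond, and C6-O4 drops to a single bond. The bond from C8 to C6 stays, so the product as drawn holds two three-membered rings that share this bond, one made of carbon alone and one with the oxygen in it.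

Where do the geometries come from? The saddle point and the minima on both sides of it were optimised at B3LYP-D3(BJ)/def2-SVP in the gas phase. The remaining levels are single points on those structures. Before any energy is named, the convention must be fixed: what follows is electronic energy at B3LYP-D3(BJ)/def2-SVP in the gas phase wherever nothing else is named, with each barrier counted from the minimum at the reactant end of the path.

Three questions are open. What does leaving out the dispersion correction do to the barrier of this step? What does each of the two levels with the other basis set do to it? And how high is the barrier at each level?

The shifts are taken in turn, beginning with the level whose name stands closest to that of the geometry. For this saddle point, in electronic energy in the gas phase, the change from B3LYP-D3(BJ)/def2-SVP to B3LYP/def2-SVP//B3LYP-D3(BJ)/def2-SVP moves the barrier, counted from the minimum at the reactant end of the path, by 0.2 kcal/mol, which counts as about the same. Next in the sequence of names comes another level, and here, in electronic energy in the gas phase, the change from B3LYP-D3(BJ)/def2-SVP to M06-2X/def2-TZVP//B3LYP-D3(BJ)/def2-SVP lowers the barrier, counted from the minimum at the reactant end of the path, by 1.8 kcal/mol. One level remains to be asked about, and, in electronic energy in the gas phase, the change from B3LYP-D3(BJ)/def2-SVP to ωB97M-V/def2-TZVP//B3LYP-D3(BJ)/def2-SVP lowers the barrier, counted from the minimum at the reactant end of the path, by 1.9 kcal/mol.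

A shift says nothing about the height from which it is counted. How high, then, is the climb from the open-chain minimum to the four-atom ring of the saddle point? In the same sequence of levels, the barrier in electronic energy above the minimum at the reactant end of the path in the gas phase, always with the saddle point and the minima on both sides as optimised at B3LYP-D3(BJ)/def2-SVP, comes to 78.4 kcal/mol at B3LYP-D3(BJ)/def2-SVP, 78.2 kcal/mol at B3LYP/def2-SVP, 76.6 kcal/mol at M06-2X/def2-TZVP and 76.5 kcal/mol at ωB97M-V/def2-TZVP.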